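`CC/[CH:3]=[N+:7](/C)[O-:2].COC(=O)[CH:6]=[CH2:9]>>CC[C@@H:3]1[N:7](C)[O:2][C@H:6](C(=O)OC)[CH2:9]1`

`CC/[CH:3]=[N+:7](/C)[O-:2].CC(=O)N[CH:6]=[CH2:9]>>CC[C@@H:3]1[N:7](C)[O:2][C@H:6](NC(C)=O)[CH2:9]1`

The two reactions shown share their class: either one, taken from left to right as drawn, is a 1,3-dipolar cycloaddition of a nitrone to an alkene.

Same in both reactions: the nitrone on the left, with C3 double-bonded to N7 and O2 attached to N7, N7 formally positive and O2 formally negative. Its partner is an alkene, C6 double-bonded to the methylene end C9. In the methoxycarbonyl member, C6 carries the methoxycarbonyl group, joined through its carbonyl carbon. In the acetamido member, C6 carries the acetamido group, joined through its nitrogen. That group is the one change between the members.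

On the right of each reaction stands a single neutral molecule with a ring of five atoms, running C3, C9, C6, O2, N7. Two bonds are new there: C3-C9 and O2-C6. C3-N7 drops to a single bond, and C9-C6 drops to a single bond. The formal charges on N7 and O2 are gone. Each pair of atoms bonded on the left stays bonded on the right.

The changed group sits directly on an atom whose bonds change, on both sides: on the alkene carbon C6 on the left, and on the right on that same C6, now a ring carbon between O2 and C9.

At neither level is a structure relaxed again: reactants and products stand as optimised at B3LYP-D3(BJ)/def2-SVP; a reaction energy is, for both members, the difference between the separate, relaxed molecules of the two sides, left-hand side subtracted from right-hand side; gas phase and electronic energy are common to the four reaction energies; a difference of 1.0 kcal/mol or less is too close to call; above that, the lower reaction energy is the more negative or less positive one.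

Taken at M06-2X/def2-TZVP, the reaction energy is -28.4 kcal/mol in the methoxycarbonyl member's case and -31.9 kcal/mol in the acetamido member's, so that the acetamido member lies 3.5 kcal/mol lower.

For the reaction energy at ωB97M-V/def2-TZVP the calculation returns -30.1 kcal/mol for the methoxycarbonyl member and -34.4 kcal/mol for the acetamido member: the acetamido member is lower in reaction energy by 4.3 kcal/mol.

The acetamido member's reaction energy less the methoxycarbonyl member's equals the energy of an exchange on paper, in which the acetamido member's reaction runs forwards and the methoxycarbonyl member's backwards.

The methoxycarbonyl member's reaction energy shifts by -1.7 kcal/mol between M06-2X/def2-TZVP and ωB97M-V/def2-TZVP; the acetamido member's shifts by -2.5 kcal/mol: the difference goes from -3.5 kcal/mol to -4.3 kcal/mol, a change of 0.8 kcal/mol.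

For this class the count runs over 534 pairs, which draw on 643 reactions: signs aside, the median is 1.7 kcal/mol for a reaction energy's shift and 0.3 kcal/mol for a difference's change, and 0.6 kcal/mol bounds the change in eight pairs out of ten; of 381 pairs with a lower member at M06-2X/def2-TZVP, that member is still the lower at ωB97M-V/def2-TZVP in 357, the other one in none, and the call is too close in 24; this pair is one of the pairs counted for the class.

In the case of one more pair from this class, the difference at M06-2X/def2-TZVP serves as the estimate at ωB97M-V/def2-TZVP, to within 0.6 kcal/mol eight times out of ten; the lower member stays the lower in 357 of 381 pairs that can be ranked; one reaction energy alone shifts by 1.7 kcal/mol in the median, at least double the 0.3 kcal/mol of a difference; the 0.6 kcal/mol reflects how the differences scatter, not how accurate either level is.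

Held against that rule, this pair's difference changes by 0.8 kcal/mol, outside the rule's 0.6 kcal/mol; the ranking is the same both times: the acetamido member lies lower at M06-2X/def2-TZVP and at ωB97M-V/def2-TZVP.

How often such an estimate holds was counted on some computed cases of the class; for further cases it may hold less often.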